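`Cl[C:2]1=[CH:9]C[CH:3]=[CH:4]1.NC(=O)[CH:1]=[CH2:8]`

Bonds to make: C9-C1 forms and C3-C8 forms. Those are the only new bonds. Nothing is cut outright. The remaining changes are changes of order.

I look at the two molecules. The diene is `Cl[C:2]1=[CH:9]C[CH:3]=[CH:4]1`, a ring of five carbons as drawn, with chlorine on C2. Its two double bonds are C9-C2 and C4-C3, joined through C2-C4. The other molecule is `NC(=O)[CH:1]=[CH2:8]`, with the amide group on C1 and a methylene end at C8.

I go through the orders. C9-C2 drops to a single bond. C4-C3 drops to a single bond. C1-C8 drops to a single bond. C2-C4 rises to a double bond. The product is `NC(=O)[C@@H:1]1[C@H:9]2C[C@H:3]([CH:4]=[C:2]2Cl)[CH2:8]1`. Chlorine still stands on C2, now part of the new double bond. The amide-bearing carbon C1 is joined to C9, the diene end next to the chlorine-bearing carbon. C8 is joined to C3.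

At the saddle point the reacting atoms C1, C9, C2, C4, C3 and C8 form a ring of six atoms. The diene is s-cis, held so by its own ring. The approach is endo. I accept that shape and move on.

The saddle point and the minima on both sides were optimised at B3LYP-D3(BJ)/def2-SVP in the gas phase. The other levels are single points on those structures.

What is open? How high is the barrier at the level of the geometries? What does each other level give for it? How does the reaction energy come out at each? By how much does each level shift the barrier?

I need a convention before any energy: barriers are counted from the separated molecules; unless something else is named they are given in electronic energy, in the gas phase, at B3LYP-D3(BJ)/def2-SVP.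

I start at home, where the calculation finds a barrier in electronic energy above the separated molecules at B3LYP-D3(BJ)/def2-SVP in the gas phase that comes to 7.8 kcal/mol. I keep that as my reference. Then I take the other levels by name, one at a time. Next I have a barrier in electronic energy above the separated molecules at B3LYP/6-31G(d)//B3LYP-D3(BJ)/def2-SVP in the gas phase that comes to 18.6 kcal/mol. After that stands a barrier in electronic energy above the separated molecules at B3LYP-D3(BJ)/def2-TZVP//B3LYP-D3(BJ)/def2-SVP in the gas phase that comes to 12.4 kcal/mol. The fourth level yields a barrier in electronic energy above the separated molecules at PBE0-D3(BJ)/def2-TZVP//B3LYP-D3(BJ)/def2-SVP in the gas phase that comes to 8.9 kcal/mol.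

Now the reaction energies, in the same order. For the home level I note a -29.7 kcal/mol reaction energy in electronic energy between the separate, relaxed molecules of the two sides at B3LYP-D3(BJ)/def2-SVP in the gas phase. The second entry is a -20.2 kcal/mol reaction energy in electronic energy between the separate, relaxed molecules of the two sides at B3LYP/6-31G(d)//B3LYP-D3(BJ)/def2-SVP in the gas phase. Third comes a -21.9 kcal/mol reaction energy in electronic energy between the separate, relaxed molecules of the two sides at B3LYP-D3(BJ)/def2-TZVP//B3LYP-D3(BJ)/def2-SVP in the gas phase. The fourth is a -33.4 kcal/mol reaction energy in electronic energy between the separate, relaxed molecules of the two sides at PBE0-D3(BJ)/def2-TZVP//B3LYP-D3(BJ)/def2-SVP in the gas phase.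

The shifts against the home level remain. Set against B3LYP-D3(BJ)/def2-SVP, B3LYP/6-31G(d)//B3LYP-D3(BJ)/def2-SVP raises the barrier, counted from the separated molecules, by 10.8 kcal/mol, both in electronic energy in the gas phase. Set against B3LYP-D3(BJ)/def2-SVP, B3LYP-D3(BJ)/def2-TZVP//B3LYP-D3(BJ)/def2-SVP raises the barrier, counted from the separated molecules, by 4.6 kcal/mol, both in electronic energy in the gas phase.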